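`CC(C)[C:4]([C:2](C)=[O:6])=[C:8]=[O:7].C[C:3]#[CH:9]>>CC(C)[c:4]1[c:2](C)[o:6][c:3](C)[cH:9][c:8]1=[O:7]`

`COC[C:4](=[C:8]=[O:7])[C:2](C)=[O:6].C[C:3]#[CH:9]>>COC[c:4]1[c:8](=[O:7])[cH:9][c:3](C)[o:6][c:2]1C`

Read from left to right, both reactions drawn here are of one class: each is a [4+2] cycloaddition of an alpha-oxoketene with an alkyne to a 4H-pyran-4-one.

One thing changes between the two structures: C4 bears an isopropyl group in the isopropyl member and a methoxymethyl group in the methoxymethyl member. Everything else is shared. In both, one reactant is an alpha-oxoketene: C4 is double-bonded to C8, C8 is double-bonded to O7, and C4 also holds an acetyl group, with C2 as its carbonyl carbon and O6 as its oxygen. The partner is propyne, the same molecule in both, with C3 carrying the methyl group and C9 the terminal hydrogen. Two bonds form: O6-C3 and C8-C9. None breaks outright. O6-C2 drops to a single bond, C4-C8 drops to a single bond, C2-C4 rises to a double bond, and C3-C9 drops to a double bond. The varied group sits on C4, which gains no new bond partner and loses none. C4 stands next to C8, the atom that bonds to C9, and next to C2, whose oxygen bonds to C3. The products are six-membered rings with O6 as the ring oxygen and C8 as the ring carbonyl carbon, still bearing O7; C2 and C3 carry methyl groups, C9 a hydrogen, and C4 keeps the isopropyl or methoxymethyl group.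

Both levels are asked on one set of geometries, optimised at B3LYP-D3(BJ)/def2-SVP; for either member a barrier is the height above the separated molecules; at 1.0 kcal/mol or less a gap counts as too close to call; every barrier below is an electronic energy in the gas phase.

The isopropyl member's barrier stands at 24.6 kcal/mol and the methoxymethyl member's at 21.5 kcal/mol at M06-2X/def2-TZVP, a gap of 3.1 kcal/mol with the methoxymethyl member as the lower.

At ωB97M-V/def2-TZVP the barrier is 23.3 kcal/mol for the isopropyl member and 20.3 kcal/mol for the methoxymethyl member; the gap is 3.0 kcal/mol, and the lower barrier is the methoxymethyl member's.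

Set against M06-2X/def2-TZVP, ωB97M-V/def2-TZVP moves the isopropyl member's barrier by -1.3 kcal/mol and the methoxymethyl member's by -1.2 kcal/mol; taken as the methoxymethyl member's barrier less the isopropyl member's, the gap is -3.1 kcal/mol at M06-2X/def2-TZVP and -3.0 kcal/mol at ωB97M-V/def2-TZVP, a move of 0.1 kcal/mol.

Taking the counted pairs of the class together, 333 pairs of 229 reactions, a gap moves by 0.3 kcal/mol in the median where a barrier moves by 0.9 kcal/mol (sizes alone), and by 0.5 kcal/mol or less in eight pairs of ten; of the 231 pairs whose gap is called at M06-2X/def2-TZVP, the order is kept at ωB97M-V/def2-TZVP by 212, turned round by none and too close to call for 19; this pair is among those counted.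

If a further pair of this class is in question, carry the gap over from M06-2X/def2-TZVP to ωB97M-V/def2-TZVP unchanged and allow 0.5 kcal/mol, which covers eight cases of ten; a barrier by itself moves by 0.9 kcal/mol in the median, at least twice as far as a gap (0.3 kcal/mol); the 0.5 kcal/mol comes from the spread of the gaps' moves and holds nothing of the error of either level.

The gap of this pair moves by 0.1 kcal/mol, which lies within the 0.5 kcal/mol of eight in ten; and the order stands: the lower barrier is the methoxymethyl member's at M06-2X/def2-TZVP and at ωB97M-V/def2-TZVP.

How often such an estimate holds was counted on some computed cases of the class; for further cases it may hold less often.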